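Look at the reactant, `C=[C:2]([C:6](N)=O)[C:3](N)=[O:1]`, before you think about any energy. What sits on C2? A terminal methylene group, joined by a double bond, and two amide carbons, C6 and C3. Each of these two carbons bears an amino group and a carbonyl oxygen; the oxygen on C3 is O1. Now read the product, `C=[C:2]=[C:3](N)[O:1][C:6](N)=O`. Where has the amide carbon C6 gone? It has left C2 and sits on O1. In bonds: C6-C2 breaks and C6-O1 forms. Around them the drawn structures change as well. C3-O1 drops to a single bond, and C3-C2 rises to a double bond, so C2 ends up carrying two double bonds in a row, one to the methylene end and one to C3.

Which atoms take part at the saddle point? C2, C3, O1 and C6, and there the reacting atoms form a ring of four atoms.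

Now you need a convention for the energies: the level is B3LYP-D3(BJ)/def2-SVP in the gas phase and the energies are given in electronic energy, unless something else is named; a barrier is counted from the minimum at the reactant end of the path. The saddle point and the minima on both sides of it were optimised at that level; the two other levels are single points on those geometries. That leaves you with two questions. How much does the barrier move when the level is changed? And how high is it at each of them?

Take the shifts to begin with. The level that keeps the name of the geometry's own level apart from the dispersion term comes next in line: set against B3LYP-D3(BJ)/def2-SVP, B3LYP/def2-SVP//B3LYP-D3(BJ)/def2-SVP moves the barrier, counted from the minimum at the reactant end of the path, by 0.7 kcal/mol, which counts as about the same, both in electronic energy in the gas phase. Then the level whose name differs in both parts: set against B3LYP-D3(BJ)/def2-SVP, ωB97M-V/def2-TZVP//B3LYP-D3(BJ)/def2-SVP moves the barrier, counted from the minimum at the reactant end of the path, by 0.1 kcal/mol, which counts as about the same, both in electronic energy in the gas phase.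

And the barriers themselves, in the same order of levels? For the migration of C6 the computed values are as follows: on the geometries optimised at B3LYP-D3(BJ)/def2-SVP, the saddle point's and those of the minima on both sides, the barrier in electronic energy above the minimum at the reactant end of the path in the gas phase comes to 73.8 kcal/mol at B3LYP-D3(BJ)/def2-SVP, 73.1 kcal/mol at B3LYP/def2-SVP and 73.9 kcal/mol at ωB97M-V/def2-TZVP.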